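One diene, one alkene, four ways to join them. The diene `CC[C:9]1=[CH:6][CH:4]=[CH:8]C1` is a five-membered ring with an ethyl group on C9, and its two ends, C9 and C8, are the carbons that take new bonds. The alkene `N#C[CH:3]=[CH2:5]` has the cyano group on C3 and a methylene end at C5. There are two ways to pair these atoms. The meta paths form C9-C5 and C8-C3, which leaves the methylene carbon C5 on the ethyl-bearing carbon. The ortho paths form C9-C3 and C8-C5, which puts the cyano-bearing carbon C3 right next to the ethyl-bearing carbon. Each pairing comes in an exo and an endo form, giving four products: `CC[C@@:9]12[CH:6]=[CH:4][C@@H:8](C1)[C@@H:3](C#N)[CH2:5]2` from exo meta, `CC[C@:9]12[CH:6]=[CH:4][C@H:8]([CH2:5][C@@H:3]1C#N)C2` from endo ortho, `CC[C@:9]12[CH:6]=[CH:4][C@H:8]([CH2:5][C@H:3]1C#N)C2` from exo ortho and `CC[C@:9]12[CH:6]=[CH:4][C@H:8](C1)[C@@H:3](C#N)[CH2:5]2` from endo meta. On every path the reacting atoms form a ring of six atoms at the transition state. C6-C4 rises to a double bond, while C9-C6, C4-C8 and the alkene bond C3-C5 drop to single bonds. In each product C9 and C8 are bridgeheads, and the old ring methylene between them is a one-carbon bridge.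

Bond orders are Wiberg bond orders in the IAO basis, at B3LYP-D3(BJ)/def2-SVP. With that measure in hand, how far has each new bond come at each transition state? How high is each barrier? Does the pairing of the atoms show up in the barrier, and does the choice of exo or endo?

Start with the exo meta path. C9-C5 has covered 44% of the way to its product bond order at the transition state of the exo meta path, and C8-C3 has covered 32% of the way to its product bond order. For the energies, barriers are counted from the separated molecules; unless something else is named they are given in electronic energy, in the gas phase, at ωB97M-V/def2-TZVP//B3LYP-D3(BJ)/def2-SVP. In the calculation this path has a 13.7 kcal/mol barrier in electronic energy above the separated molecules at ωB97M-V/def2-TZVP//B3LYP-D3(BJ)/def2-SVP in the gas phase on the exo meta path.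

The endo ortho path pairs the atoms the other way, with C9-C3 and C8-C5 as its new bonds. C9-C3 has covered 28% of the way to its product bond order at the transition state of the endo ortho path, and C8-C5 has covered 45% of the way to its product bond order. The computed transition state of this path comes with a 12.8 kcal/mol barrier in electronic energy above the separated molecules at ωB97M-V/def2-TZVP//B3LYP-D3(BJ)/def2-SVP in the gas phase on the endo ortho path.

The exo ortho path makes the same two bonds. C9-C3 has covered 26% of the way to its product bond order at the transition state of the exo ortho path, and C8-C5 has covered 48% of the way to its product bond order. This path has a 12.5 kcal/mol barrier in electronic energy above the separated molecules at ωB97M-V/def2-TZVP//B3LYP-D3(BJ)/def2-SVP in the gas phase on the exo ortho path.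

The endo meta path returns to C9-C5 and C8-C3. C9-C5 has covered 44% of the way to its product bond order at the transition state of the endo meta path, and C8-C3 has covered 32% of the way to its product bond order. Its transition state shows a 13.8 kcal/mol barrier in electronic energy above the separated molecules at ωB97M-V/def2-TZVP//B3LYP-D3(BJ)/def2-SVP in the gas phase on the endo meta path.

Now the two ortho paths side by side: the barrier in electronic energy above the separated molecules at ωB97M-V/def2-TZVP//B3LYP-D3(BJ)/def2-SVP in the gas phase of the endo ortho path and that of the exo ortho path lie 0.3 kcal/mol apart, which counts as about the same. The exo ortho path and the endo ortho path lie too close to name a winner. For the two meta paths, the barrier in electronic energy above the separated molecules at ωB97M-V/def2-TZVP//B3LYP-D3(BJ)/def2-SVP in the gas phase on the exo meta path, 13.7 kcal/mol, and that on the endo meta path, 13.8 kcal/mol, are about the same. Across the pairings, going from the exo meta path to the exo ortho path lowers the barrier in electronic energy above the separated molecules at ωB97M-V/def2-TZVP//B3LYP-D3(BJ)/def2-SVP in the gas phase by 1.2 kcal/mol, from 13.7 kcal/mol to 12.5 kcal/mol. Across the four paths the calculation finds a range of 1.3 kcal/mol between the lowest and the highest value of the barrier in electronic energy above the separated molecules at ωB97M-V/def2-TZVP//B3LYP-D3(BJ)/def2-SVP in the gas phase in the series.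

What about the transition states themselves? How evenly do the two new bonds grow on each path? In rising order of the synchronicity at the transition state: the exo ortho path, 0.69; the endo ortho path, 0.77; the endo meta path, 0.84, and the exo meta path, 0.84, about the same. On the exo ortho path the two bonds can be named in order: at the transition state of the exo ortho path, C8-C5 is further along than C9-C3. And where does each transition state stand between the starting molecules and the product? The transition state is early in all four paths.

Last, the four products. In rising order of the reaction energy in electronic energy between the separate, relaxed molecules of the two sides at ωB97M-V/def2-TZVP//B3LYP-D3(BJ)/def2-SVP in the gas phase: the endo ortho path, -32.2 kcal/mol, and the exo ortho path, -32.2 kcal/mol, and the exo meta path, -31.7 kcal/mol, and the endo meta path, -31.6 kcal/mol, about the same.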